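In `COc1cccc(-[c:4]2[n:9][n:5](C)[c:8](=O)[o:3]2)c1>>COc1cccc([C:4]#[N+:9][N-:5]C)c1.O=[C:8]=[O:3]` the bonds to break are C4-O3 and N5-C8. As drawn, from left to right, this step is a loss of carbon dioxide from a 1,3,4-oxadiazol-2(3H)-one to a nitrile imine.

The reactant `COc1cccc(-[c:4]2[n:9][n:5](C)[c:8](=O)[o:3]2)c1` is one neutral molecule built around a five-membered ring, and the ring runs C4, N9, N5, C8, O3 and back to C4. That ring holds two carbons, two nitrogens and one oxygen. In the Kekulé drawing, C4 has a double bond to N9 and a single bond to O3, and its substituent is an aryl group: a benzene ring with a methoxy group meta to the point of attachment. N9 is bonded to C4 and N5 and bears no substituent. N5 bears a methyl group and has single bonds to N9 and C8. C8 is the carbonyl carbon: it holds an exocyclic oxygen by a double bond, plus single bonds to N5 and O3. O3 links C8 to C4.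

C4-O3 and N5-C8 are the two ring bonds on either side of C8-O3, so breaking them opens the ring at two places and releases the unit of C8, O3 and the exocyclic oxygen. No hydrogen changes its atom, and the aryl group and its methoxy group stay as drawn.

C4-N9 rises to a triple bond. C8-O3 rises to a double bond. The open-chain product `C[N-:5][N+:9]#[C:4]c1cccc(OC)c1` has a formal positive charge on N9 and a formal negative charge on N5, which keeps its methyl group. In the second product, `O=[C:8]=[O:3]`, C8 bears two double bonds to oxygen.

Barriers from the reactant at its lowest located minimum, in electronic energy, in the gas phase, on geometries optimised at B3LYP-D3(BJ)/def2-SVP. This step's barrier reads 58.2 kcal/mol at M06-2X/def2-TZVP and 59.6 kcal/mol at ωB97M-V/def2-TZVP, a move by +1.4 kcal/mol. In its class, 82 steps computed alike, the same change comes to +0.8 kcal/mol in the median and to between +0.5 kcal/mol and +1.4 kcal/mol in eight of ten: this step lies at the upper edge of that span. The barrier at M06-2X/def2-TZVP with the class's median added came within 0.6 kcal/mol of the barrier at ωB97M-V/def2-TZVP in eight of ten or more of these steps: allow for as much on a next step of the class. For this step too the sum came within the allowance: 59.0 kcal/mol, 0.6 kcal/mol from its barrier at ωB97M-V/def2-TZVP; taken as it is, the barrier at M06-2X/def2-TZVP misses that at ωB97M-V/def2-TZVP by 1.4 kcal/mol; this step is itself among the 82 steps counted.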